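`CCO/[CH:3]=[CH:2]/[CH2:5][B:7](C)C`

We have one bond to make, B7-C3, and one bond to break, B7-C5, and the whole job is written as `CCO/[CH:3]=[CH:2]/[CH2:5][B:7](C)C>>CCO[C@@H:3]([CH:2]=[CH2:5])[B:7](C)C`. As drawn, from left to right, this step is a 1,3-borotropic shift of an allylboron compound.

Let us read the left side of the arrow atom by atom. B7 is a boron atom with two methyl groups, and it is bonded to the methylene carbon C5. C5 is joined to C2, and C2 is joined by a double bond to C3. C3 carries one hydrogen and the ethoxy group. So the left side holds a chain of three carbons, with boron on one end carbon and the ethoxy oxygen on the other.

Now the right side. B7 shares C3 with the ethoxy group, and C5 has become a terminal methylene carbon with no boron on it. C5-C2 rises to a double bond, and C2-C3 drops to a single bond. C3 now carries four different groups: boron, oxygen, hydrogen and the vinyl group. The ethyl group and the two methyl groups keep their bonds as drawn, so we can keep our eyes on B7, C5, C2 and C3.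

We want to walk this path with numbers, so two conventions go on the board. Unless something else is named, an energy here is an electronic energy at B3LYP-D3(BJ)/def2-SVP in the gas phase, and a barrier is counted from the minimum at the reactant end of the path. By bond order is meant the Wiberg bond order in the IAO basis.

We look at B7-C3 and B7-C5 on the reactant side: at 1% of the stretch of the path in which the bonds change the electronic energy at B3LYP-D3(BJ)/def2-SVP in the gas phase is 3.2 kcal/mol above the minimum at the reactant end of the path, with B7-C3 at 2.57 Å (bond order 0.13), B7-C5 at 1.59 Å (0.94). The path has a single stage.

Where does the transition state lie? The transition state comes at 65% of the stretch of the path in which the bonds change.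

How far have the two bonds come by that measure of bond order? The two forming and breaking bonds have made 61% of their change in bond order at the transition state, on average: by that measure (under 40% early, over 60% late) it is late; where it lies on the way, in per cent of the stretch, is another measure.

How high does the transition state stand? The climb to it comes out as a barrier of 18.3 kcal/mol in electronic energy above the minimum at the reactant end of the path at B3LYP-D3(BJ)/def2-SVP in the gas phase, beside a barrier of 15.8 kcal/mol in electronic energy above the minimum at the reactant end of the path at ωB97M-V/def2-TZVP//B3LYP-D3(BJ)/def2-SVP in the gas phase.

We return to the path and to the same two bonds, B7-C3 and B7-C5: at 65% of the stretch of the path in which the bonds change the electronic energy at B3LYP-D3(BJ)/def2-SVP in the gas phase is 18.3 kcal/mol above the minimum at the reactant end of the path, with B7-C3 at 1.74 Å (bond order 0.67), B7-C5 at 1.97 Å (0.49).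

The point at 65% of that stretch is not the path's end: its energy stands 11.2 kcal/mol above the minimum at the product end of the path. The calculation gives a 7.1 kcal/mol reaction energy in electronic energy between the minima at the two ends of the path at B3LYP-D3(BJ)/def2-SVP in the gas phase.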